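I start with the drawings. In `[CH2:7]=[O:1]`, C7 carries two hydrogens and a double bond to O1. In `C[CH2:3][O:8]OO`, I see an ethyl group whose methylene carbon, C3, is bonded to O8. Two further oxygens continue the chain behind O8, and the terminal one carries a hydrogen. So C3 has a methyl group on one side and an oxygen chain on the other.

Now the product, `C[CH2:3][O:1][CH2:7][O:8]OO`. Here C3 is bonded to O1, O1 to C7, and C7 to O8. The chain of three oxygens is still whole. I list the changes. C3-O8 breaks. C7-O8 forms. C3-O1 forms. C7-O1 drops to a single bond. That makes two bonds formed and one broken, all in the same step.

The calculation locates a saddle point for this step, and there the reacting atoms C3, O1, C7 and O8 form a ring of four atoms. I fix the geometry now: the saddle point and the minima on both sides were optimised at B3LYP-D3(BJ)/def2-SVP. Every other level is a single point on those geometries.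

How high is this saddle point? What does each other level give for it, and how far does that number stand from the geometry's own level? I take these questions in turn.

Barriers are counted from the separated molecules; unless something else is named they are given in electronic energy, in the gas phase, at B3LYP-D3(BJ)/def2-SVP. I begin with a barrier in electronic energy above the separated molecules at B3LYP-D3(BJ)/def2-SVP in the gas phase that comes to 56.3 kcal/mol.

Next I keep the same basis set and drop the dispersion correction. This single point gives a barrier in electronic energy above the separated molecules at B3LYP/def2-SVP//B3LYP-D3(BJ)/def2-SVP in the gas phase that comes to 59.6 kcal/mol. Going from B3LYP-D3(BJ)/def2-SVP to B3LYP/def2-SVP//B3LYP-D3(BJ)/def2-SVP, in electronic energy in the gas phase, raises the barrier, counted from the separated molecules, by 3.3 kcal/mol.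

Now I change functional and basis set in one move. The calculation there yields a barrier in electronic energy above the separated molecules at M06-2X/def2-TZVP//B3LYP-D3(BJ)/def2-SVP in the gas phase that comes to 65.0 kcal/mol. Going from B3LYP-D3(BJ)/def2-SVP to M06-2X/def2-TZVP//B3LYP-D3(BJ)/def2-SVP, in electronic energy in the gas phase, raises the barrier, counted from the separated molecules, by 8.7 kcal/mol.

One level remains, on the same geometries. I write down a barrier in electronic energy above the separated molecules at ωB97M-V/def2-TZVP//B3LYP-D3(BJ)/def2-SVP in the gas phase that comes to 61.6 kcal/mol. Going from B3LYP-D3(BJ)/def2-SVP to ωB97M-V/def2-TZVP//B3LYP-D3(BJ)/def2-SVP, in electronic energy in the gas phase, raises the barrier, counted from the separated molecules, by 5.3 kcal/mol.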